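How high is the barrier for this ring to climb? Start with the drawing.

`COc1cc(NC(=O)c2ccc3c(c2OC)C=CC(C)(C)O3)ccc1OC[CH2:5][C@@H:6]1[CH2:2][CH2:3][CH2:1][CH2:8][NH:4]1`

The moving part is the saturated ring C6-C2-C3-C1-C8-N4, closed by the bond from N4 back to C6. C5 hangs off C6 and leads through a methylene to an ether oxygen on a benzene ring, which also carries a methoxy group and an amide nitrogen. The amide carbonyl sits on the chromene unit, and H4 sits on N4.

No bond forms or breaks: this is a piperidine ring leaving its chair.

The chair is the one in which C5 on C6 is equatorial and H4 on N4 is axial.

The forecaster started from the familiar carbocycle: leaving the chair means crossing a half-chair-like crest with several bonds nearly eclipsed, then dropping into a shallow well. Swapping a ring carbon for nitrogen ought to trim the torsional cost, with a hydrogen and a lone pair in place of a pair of hydrogens, and the shorter carbon-nitrogen bonds only partly pushing back. An axial hydrogen on N4 looked slightly worse than an equatorial one in the gas phase, so the start seemed already a little raised, and a nitrogen free to adjust its pyramid seemed likely to soften the crest further. The chain at C6 looked able to sit pseudo-equatorial at both ends, adding little beyond some gauche contact between C5 and the ring. The amide and chromene end looked like a spectator, and any weak contact between the ether oxygen and H4 seemed minor and about equal at both ends. The final call was a moderate barrier, with the twist-boat well sitting clearly above the start.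

Now the calculation.

Read each energy as a gas-phase electronic energy and each barrier as the height above the first minimum.

Behind the numbers is a neural network potential, OrbMol v2, built to match ωB97M-V/def2-TZVPD; only one starting conformer was followed.

The ring starts as a chair and ends as a twist-boat. The path involves a climb of 11.0 kcal/mol to the saddle point. For the barrier the guess was 10.3 kcal/mol, 0.7 kcal/mol too low. The second minimum sits 5.9 kcal/mol above the first. On end minus start the forecaster said 5.2 kcal/mol, which is 0.7 kcal/mol too low. The ring's puckering amplitude is 0.55 Å in the chair, 0.56 Å at the transition state and 0.75 Å in the twist-boat. The sum of the three bond angles at N4 is about 330° in the chair, 331° at the transition state and about 330° in the twist-boat. The profile also carries a return barrier of 5.1 kcal/mol.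

This is the first leg of a ring inversion; the way on to the other chair was not computed.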